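Read the drawing group by group: `NC(=O)[C@@H]1C[C@H](O)C[N:7]1Cc1ccc(OCc2cccc(F)c2)cc1.[CH3:5][Cl:3]>>NC(=O)[C@@H]1C[C@H](O)C[N@+:7]1(Cc1ccc(OCc2cccc(F)c2)cc1)[CH3:5].[Cl-:3]`. The substrate is built on a five-membered ring. N7 carries three carbons: two ring carbons and a methylene group that joins it to a benzene ring. That benzene ring bears, para to the methylene group, an ether link to a second benzene ring with a fluorine on it. One ring neighbour of N7 bears the primary amide group; the other is a methylene group, and the ring carbon beyond it bears the hydroxyl group. C5 bears three hydrogens and Cl3. In the product N7 carries four carbons and a positive formal charge, and Cl3 stands alone as an anion. So N7-C5 forms and C5-Cl3 breaks. A neural network potential, OrbMol v2, did the calculation.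

Read left to right, it is a halide displacement at carbon by a tertiary amine.

How high is the saddle point between these two sides, and can one number say it? What has to be fixed before a height means anything? Here gas-phase electronic energy is meant, and barriers count from the separated molecules, where nothing else is named. On that footing the step has a barrier of 31.1 kcal/mol above the separated molecules, in electronic energy. Only one starting conformer was followed.

What becomes of the height once vibrations enter the count? The treatment after Grimme gives each vibration an entropy between that of a harmonic oscillator and that of a free rotor, closer to the rotor the softer the vibration, while zero-point energy and enthalpy stay harmonic. With this treatment, free energy (Grimme, 1 atm) in place of electronic energy raises the barrier, counted from the separated molecules, by 14.1 kcal/mol. The step then has a barrier of 45.2 kcal/mol above the separated molecules, in free energy (Grimme, 1 atm).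

Does the standard state matter as well? With the other standard state the step has a barrier of 43.3 kcal/mol above the separated molecules, in free energy (Grimme, 1 M). Set beside the electronic figure, free energy (Grimme, 1 M) in place of electronic energy raises the barrier, counted from the separated molecules, by 12.2 kcal/mol.

One question remains: what does the count look like when the two partners are taken as held together? In electronic energy the step has a barrier of 41.3 kcal/mol above the complex of the two partners, in electronic energy. Counted from the complex of the two partners the barrier in electronic energy is 10.2 kcal/mol higher than counted from the separated molecules. The free-energy counterpart is a barrier of 42.5 kcal/mol above the complex of the two partners, in free energy (Grimme, 1 atm). The potential imitates ωB97M-V/def2-TZVPD.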